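Which bonds form and break in each of two reactions of small molecules, and what does the calculation give for each of them? The first reaction is `C=[N:7][CH2:9][NH:5][CH:3]=C>>[NH:5]=[CH2:9].C=[N:7][CH:3]=C`, and the second reaction is `C[CH2:2][C@@H:4](N)[CH:6]=O>>C/[CH:2]=[CH:4]/N.O=[CH2:6]`.

The first reaction starts from one open chain of six heavy atoms, four carbons and two nitrogens. Read along the chain, a terminal methylene carbon is double-bonded to N7, N7 is single-bonded to the methylene carbon C9, C9 is single-bonded to the amine nitrogen N5, and N5 is single-bonded to C3, the inner carbon of a vinyl group. One end of the molecule is an imine, the other end a vinyl amine, and C9 links the two nitrogens. Four bonds change in the step. C3-N7 forms, which gives the vinyl carbon a new partner in the imine nitrogen. N5-C3 breaks, which takes the vinyl group off the amine nitrogen. C9-N7 breaks, which parts the methylene link from the imine nitrogen. C9-N5 rises to a double bond. All four of these bonds run between carbon and nitrogen, and every hydrogen stays on the atom that bore it in the reactant. At the end C9 and N5 leave as methanimine, two heavy atoms joined by a double bond, with one hydrogen on N5 and two on C9. The other product holds the terminal methylene carbon, N7, C3 and the terminal carbon of the vinyl group: a chain of four heavy atoms whose two double bonds both come unchanged from the reactant as drawn, now linked through the new bond C3-N7. The reacting atoms C3, N5, C9 and N7 form a ring of four atoms in the transition state.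

The second reaction starts from an amino aldehyde, again of six heavy atoms, here four carbons, one nitrogen and one oxygen. C4 is a stereocentre: it bears one hydrogen, an amino group, the aldehyde carbon C6 and C2, the methylene carbon of an ethyl group. C2 bears H2 and one further hydrogen and is joined to a terminal methyl group, and C6 bears the aldehyde oxygen and one hydrogen. Four bonds change in this step as well. C6-H2 forms, which puts a second hydrogen on the aldehyde carbon. C2-H2 breaks, which takes H2 off the ethyl group. C4-C6 breaks, which parts the aldehyde carbon from the stereocentre. C4-C2 rises to a double bond. At the end C6 leaves with its oxygen and two hydrogens as formaldehyde, two heavy atoms joined by a double bond. The other product is a chain of three carbons and one nitrogen, with the methyl group on C2, the amino group on C4 and the two groups drawn trans across the double bond. C4 carries a stereocentre in the reactant and none in this product, and the amino group now stands on a double bond. The reacting atoms C2, C4, C6 and H2 form a ring of four atoms in the transition state.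

Side by side the two drawings share a plan. In each, one bond forms, two bonds break and one single bond becomes a double bond. Each reactant is an open chain of six heavy atoms, and a molecule of two heavy atoms with a double bond from carbon to a heteroatom leaves a chain of four. Each reaction ends with one double bond that its reactant did not have. The drawings part in what moves. In the first reaction a whole vinyl group passes from one nitrogen to the other, and the carbon that carries it is what changes partners. In the second reaction a single hydrogen passes from one carbon to another. The first reaction touches carbon-nitrogen bonds alone, whereas the second reaction breaks a carbon-carbon bond and both breaks and makes a carbon-hydrogen bond. The functional groups part too: the first reaction's reactant has an imine and a vinyl amine and no stereocentre, and the second reaction's reactant has an aldehyde, a primary amine and one stereocentre. The product of two heavy atoms is an imine in the first reaction and an aldehyde in the second reaction.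

Between the two drawings, in the second reaction a hydrogen is among the atoms whose bonds form or break, in the first reaction none is; both start from one molecule and end as more than one; the two are paired because their electronic barriers lie within 5.0 kcal/mol, their heavy atoms within three, they share no molecule and are not of one class.

All barriers here stand at ωB97M-V/def2-TZVP on geometries from B3LYP-D3(BJ)/def2-SVP in the gas phase; each barrier is counted from the minimum at the reactant end of the path. A frequency calculation at B3LYP-D3(BJ)/def2-SVP gives the zero-point and thermal terms; the temperature is 298.15 K.

For the first reaction, in kcal/mol: 70.8 in electronic energy, 69.1 with zero-point energy, 68.5 as an enthalpy, 70.4 as a free energy (harmonic, 1 atm), 70.1 as a free energy (low modes after Grimme, 1 M).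

For the second reaction, in kcal/mol: 71.8 in electronic energy, 68.6 with zero-point energy, 68.1 as an enthalpy, 69.7 as a free energy (harmonic, 1 atm), 69.3 as a free energy (low modes after Grimme, 1 M).

From 1 atm to 1 M neither free-energy barrier moves: in each reaction one species becomes one saddle point. What is left of the last step once the standard state is set aside, -0.3 in the first reaction and -0.4 kcal/mol in the second, is the low modes' treatment after Grimme.

In electronic energy and in free energy (low modes after Grimme, 1 M) alike the two barriers lie within 1.0 kcal/mol of each other. Zero-point energy gives +1.5, the step to enthalpy -0.1, the step to free energy +0.3 and the last step +0.1 kcal/mol to the first reaction's barrier less the second's: in sum +1.8 kcal/mol, from -1.0 kcal/mol in electronic energy to +0.8 kcal/mol in free energy (low modes after Grimme, 1 M); a plus raises the first reaction's barrier against the second's. The largest of the four parts is that of zero-point energy; in 81 of every 100 pairs of this kind (a hydrogen at the changing bonds in one reaction alone; both from one molecule to more than one) drawn as this one is, computed alike, in which one step leads at all, the same step leads. Zero-point energy shifts the second reaction's barrier by -3.2 and the first reaction's by -1.7 kcal/mol; 1.5 kcal/mol lies between the two steps, and the lower one is the second reaction's.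

C2-H2 is the bond from the methylene carbon of the ethyl group to the hydrogen that moves, one atom along from the stereocentre C4 in the amino aldehyde. On the count of bonds to hydrogen, the first reaction has eight modes above 2,500 cm-1 in the reactant and eight at the saddle point; the second has nine and eight; in both the first count equals the number of bonds to hydrogen atoms; the second reaction has one such mode fewer at its saddle point and one bond to hydrogen that breaks, C2-H2; the first reaction has none fewer and none that breaks. For the bonds to hydrogen in both drawings, and for everything else, of the two zero-point steps the modes above 2,500 cm-1 give +0.4 in the first reaction and -4.2 kcal/mol in the second, 4.6 kcal/mol apart, the lower in the second reaction; all other modes together give -2.1 in the first and +1.0 kcal/mol in the second. With the two drawn reactions side by side, as in 82 of 100 pairs of this kind, the reaction with a hydrogen among the atoms whose bonds form or break has the lower zero-point step; this share is counted over all pairs of the kind, and asks only which zero-point step is the lower. The modes above 2,500 cm-1 are the stretches of the bonds to hydrogen; in the second reaction the hydrogen whose bond breaks has no such stretch at the saddle point, and that stretch's zero-point energy comes off the barrier; the modes above 2,500 cm-1 put 4.6 kcal/mol between the two zero-point steps, and all other modes together take back 3.1 kcal/mol of it.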